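`C[C:5](C)=[S+:3][O-:1].Brc1ccc([C:7]#[CH:9])cc1`

Five atoms make up the ring in which the bonds change: O1, S3, C5, C7 and C9. The reaction as drawn is `C[C:5](C)=[S+:3][O-:1].Brc1ccc([C:7]#[CH:9])cc1>>C[C:5]1(C)[S:3][O:1][CH:9]=[C:7]1c1ccc(Br)cc1`. The step drawn here, read from left to right, is a 1,3-dipolar cycloaddition of a sulfine (a thiocarbonyl oxide) to an alkyne. On the left stands a three-atom unit, C5, S3 and O1, with S3 in the middle: C5 is doubly bonded to S3 and carries two methyl groups, S3 bears the formal positive charge, and O1 bears the formal negative charge. On the right stands a terminal alkyne: C7 carries the bromophenyl group, C9 carries a hydrogen, and the two are triply bonded. The ends of the three-atom unit are C5 and O1, and the ends of the triple bond are C7 and C9. Two bonds form, C5-C7 and O1-C9. C5-S3 drops to a single bond and C7-C9 drops to a double bond. The product is a five-membered ring that runs C5, S3, O1, C9, C7 and back to C5; both methyl groups stay on C5, and the bromophenyl group stays on C7. C9 keeps its hydrogen, so the ring holds one carbon-carbon double bond, C7-C9. The formal charges are gone in the product.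

What the structures leave open is how the energy and the two new bonds run along the path. The level is B3LYP-D3(BJ)/def2-SVP in the gas phase and the energies are given in electronic energy, unless something else is named; a barrier is counted from the complex of the two partners. The bond orders are of Wiberg's kind, in the IAO basis. The two atom pairs to look at on the path are C5 with C7 and O1 with C9. At 26% of the stretch of the path in which the bonds change the electronic energy at B3LYP-D3(BJ)/def2-SVP in the gas phase is 19.5 kcal/mol above the complex of the two partners, with C5-C7 at 2.59 Å (bond order 0.15), O1-C9 at 2.02 Å (0.29). Where does the transition state lie? The transition state comes at 36% of the stretch of the path in which the bonds change, and judged by how far the bond changes have come, the transition state is early. How high does that saddle point stand? The calculation gives a 21.1 kcal/mol barrier in electronic energy above the complex of the two partners at B3LYP-D3(BJ)/def2-SVP in the gas phase. Beside it stands a 30.0 kcal/mol barrier in electronic energy above the complex of the two partners at ωB97M-V/def2-TZVP//B3LYP-D3(BJ)/def2-SVP in the gas phase. The path has a single stage. Where do C5-C7 and O1-C9 stand beyond the saddle point? At 76% of the stretch of the path in which the bonds change the electronic energy at B3LYP-D3(BJ)/def2-SVP in the gas phase is 9.6 kcal/mol below the complex of the two partners, with C5-C7 at 2.02 Å (bond order 0.72), O1-C9 at 1.41 Å (1.00). At 76% of that stretch the path is not yet at its end: the energy there lies 37.7 kcal/mol above the minimum at the product end of the path. The step has a reaction energy in electronic energy between the minima at the two ends of the path at B3LYP-D3(BJ)/def2-SVP in the gas phase that comes to -47.3 kcal/mol. The def2-SVP basis is too small for the bonds of oxidised sulfur. This step's reaction energy is better taken from ωB97M-V/def2-TZVP, which on the same geometries gives -39.0 kcal/mol.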